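Before any number, what does the drawing say? For the first of the two aldehydes the reaction is `Cl[C:6]1=[CH:9]C[CH:5]=[CH:1]1.FC(F)[CH:8]=[O:4]>>FC(F)[C@@H:8]1[C@@H:5]2C[C@@H:9]([C:6](Cl)=[CH:1]2)[O:4]1`. The ring `Cl[C:6]1=[CH:9]C[CH:5]=[CH:1]1` holds its chlorine on C6, an inner carbon of its diene, and that diene ends at C5 and C9. Two bonds form, C5-C8 and C9-O4, while C8-O4, C1-C5 and C6-C9 drop to single bonds and C1-C6 rises to a double bond. What has been changed? Only the group on C8: difluoromethyl in `[O:4]=[CH:8]C(F)F`, 3-(trifluoromethyl)phenyl in `[O:4]=[CH:8]c1cccc(C(F)(F)F)c1`. C8 is itself a reacting atom, so the change stands directly on a carbon that gains a bond. In the aryl aldehyde the trifluoromethyl group sits meta to the ring carbon that bears C8.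

What should such a change do? The forecaster reasoned that the two fluorines would deplete the carbonyl and make C8 more electrophilic. It thought the meta group of the aryl aldehyde would act only weakly through the ring. It expected the aryl carbonyl to give up conjugation with its ring on the way to the transition state. The forecaster concluded that the difluoromethyl member should have the lower barrier, and it guessed a size for the gap.

Unless something else is named, an energy here is an electronic energy at ωB97M-V/def2-TZVP on geometries from B3LYP-D3(BJ)/def2-SVP in the gas phase and a barrier is counted from the separated molecules. Each member's transition state is the exo one; the endo paths are not compared here. The blind forecast that the difluoromethyl member would have the lower barrier holds: the barrier in electronic energy above the separated molecules at ωB97M-V/def2-TZVP//B3LYP-D3(BJ)/def2-SVP in the gas phase for the difluoromethyl member, 16.3 kcal/mol, is lower than that for the 3-(trifluoromethyl)phenyl member, 21.8 kcal/mol. On the size of the difference, the blind forecast of 4.0 kcal/mol for the gap by which the difluoromethyl member would lie below the other, both barriers taken in electronic energy above the separated molecules at ωB97M-V/def2-TZVP//B3LYP-D3(BJ)/def2-SVP in the gas phase, came out 1.5 kcal/mol too small, which counts as a hit. Member against member, the barrier in electronic energy above the separated molecules at ωB97M-V/def2-TZVP//B3LYP-D3(BJ)/def2-SVP in the gas phase of the 3-(trifluoromethyl)phenyl member lies 5.5 kcal/mol above that of the difluoromethyl member. Does the ordering hang on one functional? The barrier in electronic energy above the separated molecules at B3LYP-D3(BJ)/def2-SVP in the gas phase for the 3-(trifluoromethyl)phenyl member, 18.6 kcal/mol, is higher than that for the difluoromethyl member, 10.9 kcal/mol.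

What has to be known next is each member's transition state, bond by bond. The group stands on C8. The bond to ask about next is C5-C8. C5-C8 at the transition state of the 3-(trifluoromethyl)phenyl member, 2.03 Å, is longer than that bond at the transition state of the difluoromethyl member, 1.95 Å. And C9-O4, the bond that closes at the oxygen? C9-O4 at the transition state of the difluoromethyl member, 2.16 Å, is longer than that bond at the transition state of the 3-(trifluoromethyl)phenyl member, 1.97 Å.

How far have the bonds come? By bond order is meant the Wiberg bond order in the IAO basis, at B3LYP-D3(BJ)/def2-SVP. The two forming bonds have made 43% of their change in bond order on average at the transition state of the difluoromethyl member, and the two forming bonds have made 48% of their change in bond order on average at the transition state of the 3-(trifluoromethyl)phenyl member. Which bond of the difluoromethyl member is further along? At the transition state of the difluoromethyl member, C5-C8 is further along than C9-O4. How evenly do the two bonds change? The synchronicity at the transition state of the 3-(trifluoromethyl)phenyl member, 0.92, is larger than that at the transition state of the difluoromethyl member, 0.76. Where on the path does each saddle point stand? The transition state is central in both members. Where does the step end? The reaction energy in electronic energy between the separate, relaxed molecules of the two sides at ωB97M-V/def2-TZVP//B3LYP-D3(BJ)/def2-SVP in the gas phase for the 3-(trifluoromethyl)phenyl member, -10.3 kcal/mol, is higher than that for the difluoromethyl member, -18.2 kcal/mol.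

Which distance at the transition state goes with the lower barrier in this pair?

In this pair the lower barrier in electronic energy above the separated molecules at ωB97M-V/def2-TZVP//B3LYP-D3(BJ)/def2-SVP in the gas phase goes with the longer C9-O4 distance at the transition state.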